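The forecaster's first look fell on this reaction: `O(C)c1cc(N)c(Cl)cc1C(=O)NCC[N:4](CC1CCCCC1)C.[CH2:6](C(NC)=O)[Cl:1]>>CNC(=O)[CH2:6][N@+:4](C)(CCNC(=O)c1cc(Cl)c(N)cc1OC)CC1CCCCC1.[Cl-:1]`. In kind, the step is a halide displacement at carbon by a tertiary amine. N4 carries a methyl group, a cyclohexylmethyl group and the chain to the amide, and C6 stands between a carbonyl carbon and Cl1. N4-C6 forms and C6-Cl1 breaks.

The forecaster reasoned that two neutral partners should give an ion pair here. It thought that only the molecules themselves could stabilise that pair. What should make the barrier smaller? The forecaster argued that the amide carbonyl next to C6 should activate that carbon. It judged that N4 should be a strong donor with its three alkyl groups. It also expected nearby amide hydrogens to support the departing chloride. And what should oppose these effects? The forecaster thought that the cyclohexylmethyl branch should obstruct the attack by N4. It assumed that the two partners would lose part of their mutual binding on reaching the required collinear arrangement. The forecaster concluded with one estimate of the barrier that weighed these effects.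

What should the two changing bonds look like at the saddle point? The forecaster expected C6-Cl1 to be strongly stretched, with considerable ionic character. It expected N4-C6 to remain noticeably longer than a finished ammonium bond. It argued that the branch on N4 should keep that distance from becoming very short.

What has to be known before any number can be weighed? Coordinates and energies stem from a neural network potential named OrbMol v2. The scale is gas-phase electronic energy, from the complex of the two partners, except where stated.

How high is the barrier, then? The computation yields a 29.5 kcal/mol barrier. The blind forecast of 21.0 kcal/mol for the barrier ended up 8.5 kcal/mol too low. The path started from a single starting conformer.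

Which angle do the three reacting atoms make? The computed structure shows an angle N4-C6-Cl1 of 170° at the saddle.

How far have the two bonds changed in that structure? GFN2-xTB gave both the charges and the Wiberg bond orders. The saddle point shows N4-C6 with a bond order of 0.34 at the saddle and C6-Cl1 with a bond order of 0.51.

What about the distances themselves, beginning with the forming bond? For scale there is N4-C6 measuring 1.51 Å at the product end. The computed saddle point has N4-C6 measuring 2.08 Å at the saddle. The guess of 2.02 Å for N4-C6 came out 0.06 Å too short.

And the breaking bond? Its yardstick is C6-Cl1 measuring 1.79 Å at the reactant end. Beside it stands C6-Cl1 measuring 2.31 Å in the transition state. The forecast of 2.38 Å for C6-Cl1 turned out 0.07 Å too long. The potential was fitted to ωB97M-V/def2-TZVPD.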